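Let us begin with what the forecaster could see: the two drawn molecules, the list of bonds that change, the method and the medium. What it could not see is any number from the calculation. On the board we have `CC[C:3]#[N+:2][O-:5].O=C1C=CC(=O)[CH:4]=[C:8]1Br>>CC[C:3]1=[N:2][O:5][C@@H:4]2C(=O)C=CC(=O)[C@:8]12Br`, and partner A is `CC[C:3]#[N+:2][O-:5]`, which bears N2, C3 and O5, and partner B is `O=C1C=CC(=O)[C:8](Br)=[CH:4]1`, which bears C4 and C8. Reading the drawing, C3-C8 forms and O5-C4 forms, so a ring of five atoms closes onto the six-membered ring of partner B. C8 carries the bromine and C4 carries a hydrogen.

Now the reasoning from the structures alone. The forecaster reasoned that the alkene of the ring would be a willing partner, since both of its carbons stand next to carbonyl groups. It thought that the empty frontier orbital of the ring would meet the filled one of the three-atom unit, which it mistakenly pictured as weighted toward the carbon end; in a nitrile oxide that filled orbital is weighted toward the oxygen. The forecaster expected the carbon-carbon contact to be the tighter of the two at the saddle point and the oxygen-carbon contact to be longer. For the height of the climb, the forecaster argued that additions of this kind should cost little with such a partner. It expected some extra cost from making a fully substituted carbon that bears bromine, and it thought that the ring would give up conjugation. The forecaster concluded that the saddle point would come early, since it expected two strong single bonds to release much energy.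

We turn to the computed geometry. The path has a single stage, and the saddle point has a single imaginary frequency of 422i cm-1. In the optimised structure we find C3-C8 measuring 2.14 Å at the transition state. On that carbon-carbon distance, the forecast of 2.15 Å for C3-C8 is 0.01 Å longer than the calculated value and counts as a hit. The other new contact comes next on the board, with O5-C4 measuring 2.14 Å. The forecast of 2.45 Å for O5-C4 is 0.31 Å longer than the calculated value.

How far have the bonds come at this point? A word on definitions before we write anything down: by bond order is meant the Wiberg bond order in the IAO basis, by charge the IAO charge, at B3LYP-D3(BJ)/def2-SVP. With that settled, C3-C8 has covered 35% of the way to its product bond order at the transition state, and O5-C4 has covered 32% of the way to its product bond order. Averaging is done for us: the two forming bonds have made 34% of their change in bond order on average. As to where the saddle point lies along the path, the blind forecast that the transition state would be early holds: the saddle point is early.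

What remains is the energy, and we need a convention for it: unless something else is named, an energy here is an electronic energy at ωB97M-V/def2-TZVP on geometries from B3LYP-D3(BJ)/def2-SVP in the gas phase, and a barrier is counted from the separated molecules. On the geometry level itself we write down a 4.1 kcal/mol barrier in electronic energy above the separated molecules at B3LYP-D3(BJ)/def2-SVP in the gas phase. For the whole reaction the calculation gives a -39.9 kcal/mol reaction energy in electronic energy between the separate, relaxed molecules of the two sides at ωB97M-V/def2-TZVP//B3LYP-D3(BJ)/def2-SVP in the gas phase. The number we came for is an 8.6 kcal/mol barrier in electronic energy above the separated molecules at ωB97M-V/def2-TZVP//B3LYP-D3(BJ)/def2-SVP in the gas phase. Set beside it, the blind forecast of 12.0 kcal/mol for the barrier in electronic energy above the separated molecules at ωB97M-V/def2-TZVP//B3LYP-D3(BJ)/def2-SVP in the gas phase lies 3.4 kcal/mol over the calculated value.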